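Here is the step, start and end in one line: `[Pd:5]<-1([Br:1])(<-[C:2]2N(C(=C(N2C)C)C)C)(<-[CH2:6]=[CH2:3]1)[c:4]1c(Nc2c3c(nc(n2)SC)nccc3)cccc1>>[Pd:5]1(<-[C:2]2N(C(C)=C(N2C)C)C)(<-[c:4]2(c(Nc3c4cccnc4nc(SC)n3)cccc2)[CH2:3][CH2:6]1)[Br:1]`

Take the start from its far end. A methyl group sits on a sulfur atom, and that sulfur is bonded to a pyrimidine ring, which shares an edge with a pyridine ring. From the pyrimidine ring, an amine nitrogen carrying one hydrogen leads to a benzene ring, and the ring carbon beside that nitrogen's carbon, C4, is bonded to Pd5. At the start Pd5 bears a tetramethyl imidazolylidene carbene and bromide. An ethene, held side-on through C3 and C6, completes the set on the metal. The step is an insertion of an alkene into a bond between palladium and an aryl carbon. Here the aryl group is the benzene ring with the amine beside C4, and the alkene is that ethene. Energies and structures rest on OrbMol v2, which is a neural network potential. The sulfur group and the fused rings keep their bonds in both drawings, and the action sits around the metal. In the drawing C4-C3 forms while Pd5-C3 breaks, Pd5-C4 loosens and C6-C3 drops from a double to a single bond. C3 and C6 stay bonded to each other, and in the end drawing C3 carries the benzene ring while C6 sits on Pd5.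

Which groups stand across the metal from each other, and does the alkene have to turn before it reacts? At the start C4 stands across Pd5 from Br1, at the end C6 from C2, and no rearranged form was calculated. The alkene starts in the plane of the other ligands, so no turn from an upright form is in the barrier. What becomes of C4 on the metal? C4 stays on Pd5 at the end in a looser hold, drawn as an arrow. Pd5, C6, C3 and C4 then make a ring of four atoms.

How do the distances run across the three points? Begin with the new bond. In the first minimum C4-C3 is 2.74 Å, at the transition state 1.95 Å, in the second minimum 1.53 Å. Now the metal's hold on the two carbons that join. In the first minimum Pd5-C4 is 2.04 Å, at the saddle point 2.13 Å, and Pd5-C3 is 2.33 Å in the first minimum, 2.36 Å at the transition state and 2.70 Å in the second minimum. Next comes the ethene unit. In the first minimum C6-C3 is 1.35 Å, at the saddle point 1.43 Å, in the second minimum 1.53 Å, and at the transition state Pd5-C6 is 2.09 Å, in the second minimum 2.03 Å. Last come the two ligands that stay. Pd5-C2 passes from 1.99 Å through 2.06 Å in the transition structure to 2.11 Å, and in the first minimum Pd5-Br1 is 2.52 Å, at the transition state 2.46 Å, in the second minimum 2.43 Å. The angle C2-Pd5-Br1 is 86° in the first minimum, 92° at the saddle point and 94° in the second minimum.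

What does the crossing cost, and where does it end? OrbMol v2 was fitted to ωB97M-V/def2-TZVPD; a small network taught at this level on similar steps corrected the electronic energies. Now to the energies. Gas-phase electronic energy is meant, measured from the first minimum, save where noted. The step passes through a saddle point 15.6 kcal/mol above the start in electronic energy. The path began from a single starting conformer. The same crossing costs 17.2 kcal/mol as the free energy of activation at 298 K and one atmosphere (low modes after Grimme). Thermal terms were taken from the uncorrected potential. The end form faces a return barrier of 18.0 kcal/mol in electronic energy. Counted from the start, the final form is 2.4 kcal/mol lower in electronic energy, and in free energy at 298 K the end lies at -1.1 kcal/mol against the start.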